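The bonds at stake in `O=[S:2]1(=O)[CH2:3][CH:6]=[C:9](F)[C@H:8]1c1ccccc1>>O=[S:2]=O.F/[C:9]([CH:6]=[CH2:3])=[CH:8]/c1ccccc1` are five. C3-S2 breaks and C8-S2 breaks, and no new bond forms between atoms that stood apart. C3-C6 rises to a double bond, C9-C8 rises to a double bond, and C6-C9 drops to a single bond.

What is the ring that carries these bonds? The reactant, `O=[S:2]1(=O)[CH2:3][CH:6]=[C:9](F)[C@H:8]1c1ccccc1`, is a five-membered ring of one sulfur atom and four carbon atoms. Going round it from S2, one meets C3, a methylene carbon; C6, which carries one hydrogen; C9, which carries the fluorine; and C8, which carries one hydrogen and the phenyl group and is bonded back to S2. S2 holds two oxygen atoms outside the ring, and the one carbon-carbon double bond of the ring is C6-C9.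

What leaves, and what stays? S2 leaves with its two oxygen atoms as `O=S=O`, sulfur dioxide. Both of its ring bonds go, so the ring opens and C3 and C8 become the ends of a chain. The carbons stay linked as C3, C6, C9, C8, and they make up `[CH2:3]=[CH:6]/[C:9](F)=[CH:8]\c1ccccc1`, a diene whose two double bonds are C3-C6 and C9-C8, with C6-C9 as the single bond between them. One molecule enters the step and two leave it.

Where do the substituents end up? C3 becomes a methylene end. The fluorine stays on C9, an inner carbon of the diene, and the phenyl group stays on C8, the other end of the diene. C8 is a stereocentre in the reactant. In the diene, the double bond at C8 is drawn with the fluorine and the phenyl group trans.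

How high is the pass between the ring and the two fragments?

No structure was relaxed in a solvent: each number there rests on single points at the gas-phase geometries and is set against the gas phase; energies are electronic, at B3LYP-D3(BJ)/def2-SVP, the barrier counted from the minimum at the reactant end of the path; 0.5 kcal/mol or less counts as about the same.

The calculation gives the step a barrier of 18.3 kcal/mol in the gas phase.

The conductor-like model raises the barrier by 1.6 kcal/mol in acetonitrile and raises it by 0.9 kcal/mol in toluene.

SMD raises the barrier by 1.6 kcal/mol in acetonitrile and raises it by 0.6 kcal/mol in toluene.

Which of the two continuum models is used, the conductor-like one or SMD, moves the barrier by no more than 0.5 kcal/mol for either solvent.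

By charge is meant the IAO charge.

The labelled atoms are S2 and the ring carbons C3, C6, C9 and C8 as drawn: C3-S2 and C8-S2 break, C3-C6 and C9-C8 rise to double bonds, and C6-C9 drops to a single bond.

At the transition state the labelled atoms bear 0.63 e less charge, signs aside, than at the reactant end of the path.

In every 100 steps computed alike whose labelled atoms bear over 0.10 e less charge, signs aside, at the transition state, acetonitrile in the conductor-like model lowers the barrier in 31, raises it in 33 and leaves it about the same in 36: this step belongs to the 33 with the higher barrier; in SMD acetonitrile raises this step's barrier. With the geometries unchanged, a better level, ωB97M-V/def2-TZVP, gives this step a gas-phase barrier of 33.5 kcal/mol.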